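`C[Si](C)(C)[N:5]=[N+:6]=[N-:2].N#C[C:3](C#N)=[CH2:7]>>C[Si](C)(C)[N:5]1[N:6]=[N:2][C:3](C#N)(C#N)[CH2:7]1`

`Fc1ccc([N:5]=[N+:6]=[N-:2])cc1.N#C[C:3](C#N)=[CH2:7]>>N#C[C:3]1(C#N)[N:2]=[N:6][N:5](c2ccc(F)cc2)[CH2:7]1`

Taken from left to right as drawn, each of the two reactions is a 1,3-dipolar cycloaddition of an azide to an alkene.

Swap the trimethylsilyl group on N5 for a 4-fluorophenyl group and the trimethylsilyl member becomes the 4-fluorophenyl member; that swap is the single change between the two drawings. On the left-hand side of each reaction stand two molecules. One is the azide, a chain of three nitrogens, N5, N6 and N2, with the group on N5. The other is the alkene, with two cyano groups on C3 and C7 as its methylene end. On the right-hand side stands one molecule, with a ring of five atoms: N5, N6, N2, C3 and C7. Two new bonds appear across the arrow in both members: N5-C7 forms and N2-C3 forms. C7-C3 drops to a single bond, and N5-N6 drops to a single bond. The one double bond of the ring joins N6 and N2. The plus charge on N6 and the minus charge on N2 are gone from the drawing, and the right-hand side carries no formal charges. The changed group sits on N5 on both sides, directly on an atom whose bonds change. On the left-hand side N5 is the end of the azide chain; on the right-hand side it is the ring atom between N6 and C7. In the trimethylsilyl member, silicon is bonded to N5. In the 4-fluorophenyl member, a carbon of the benzene ring is bonded to N5, with fluorine on the ring carbon opposite it.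

Lower means more negative or less positive, and a lower member is named only where the two differ by more than 1.0 kcal/mol; for both members the reaction energy is taken between the separate, relaxed molecules of the two sides, right-hand side less left-hand side; what is compared throughout is the electronic reaction energy at B3LYP-D3(BJ)/def2-SVP; the same structures, those optimised in the gas phase, are used in both media.

For the reaction energy in the gas phase the calculation returns -12.3 kcal/mol for the trimethylsilyl member and -16.4 kcal/mol for the 4-fluorophenyl member: a difference of 4.1 kcal/mol, and the 4-fluorophenyl member lies lower.

Taken in a conductor-like polarizable continuum model of toluene, the reaction energy is -12.4 kcal/mol in the trimethylsilyl member's case and -16.7 kcal/mol in the 4-fluorophenyl member's: the 4-fluorophenyl member is lower in reaction energy by 4.3 kcal/mol.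

Subtracting the trimethylsilyl member's reaction energy from the 4-fluorophenyl member's gives the energy of a formal exchange: the 4-fluorophenyl member's reaction forwards, the trimethylsilyl member's backwards.

From the gas phase to the conductor-like model of toluene, -0.1 kcal/mol is the shift of the trimethylsilyl member's reaction energy and -0.3 kcal/mol that of the 4-fluorophenyl member's: the difference goes from -4.1 kcal/mol to -4.3 kcal/mol, a change of 0.2 kcal/mol.

For 837 counted pairs from 758 reactions of the class, by size, reaction energies shift by 0.5 kcal/mol in the median and differences change by 0.3 kcal/mol; eight in ten differences change by no more than 0.7 kcal/mol; 574 pairs can be ranked in the gas phase, and in the conductor-like model of toluene the ranking is unchanged in 541, reversed in none and lost, as too close, in 33; the pairs counted for the class include this pair.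

On a further pair from this class, the difference in the conductor-like model of toluene can be put equal to the one in the gas phase, a rule that is off by 0.7 kcal/mol or less eight times out of ten; of the 574 ranked pairs the ranking survives in 541; single reaction energies are shifted more, but less than twice as much: 0.5 kcal/mol against 0.3 kcal/mol in the median; whether the continuum model is right in itself, these counts do not say.

In this pair the difference changes by 0.2 kcal/mol, within the rule's 0.7 kcal/mol; the ranking is the same both times: the 4-fluorophenyl member lies lower in the gas phase and in the conductor-like model of toluene.

How often such an estimate holds was counted on some computed cases of the class; for further cases it may hold less often.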